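Question: how high is the barrier of the step `COc1cccc([C:5](=[O:2])[CH2:9][B:8](C)C)c1>>COc1cccc([C:5]([O:2][B:8](C)C)=[CH2:9])c1`, and how does that figure depend on the kind of energy and on the point from which it is counted?

Answer: the carbonyl carbon C5 carries the aryl ring, whose methoxy group stands meta to it, and C5 is double-bonded to O2. C9 is a methylene carbon next to C5, and it bears B8 with its two methyl groups. The step drawn here, read from left to right, is a 1,3-shift of boron from carbon to oxygen in an alpha-boryl ketone. As drawn, B8-O2 forms and B8-C9 breaks. C5-O2 drops to a single bond, and C9-C5 rises to a double bond.

The forecaster reasoned that boron would be a strong acceptor through its empty p orbital. It expected a lone pair of O2 to coordinate to boron and bring the two atoms close. The forecaster concluded that only a slide of boron across the enolate would then remain, and it expected a low barrier. For the energy of the step, the forecaster reasoned that the boron-oxygen bond would be much stronger than the boron-carbon bond. It expected the new carbon-carbon pi bond, conjugated with the aryl ring, to repay part of the lost carbonyl pi bond. The product should then lie below the reactant.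

Unless something else is named, an energy here is an electronic energy at ωB97M-V/def2-TZVP on geometries from B3LYP-D3(BJ)/def2-SVP in the gas phase, and a barrier is counted from the reactant at its lowest located minimum. The calculation places the saddle point at a barrier of 9.1 kcal/mol in electronic energy above the reactant at its lowest located minimum at ωB97M-V/def2-TZVP//B3LYP-D3(BJ)/def2-SVP in the gas phase. The blind forecast of 11.0 kcal/mol for the barrier in electronic energy above the reactant at its lowest located minimum at ωB97M-V/def2-TZVP//B3LYP-D3(BJ)/def2-SVP in the gas phase lies 1.9 kcal/mol over the calculated value and counts as a hit.

Zero-point energy is the vibrational energy that a molecule keeps even in its lowest vibrational state. With that term included, the step has a barrier of 9.0 kcal/mol in electronic energy with zero-point energy above the reactant at its lowest located minimum at ωB97M-V/def2-TZVP//B3LYP-D3(BJ)/def2-SVP in the gas phase. The next kind of energy brings a barrier of 8.3 kcal/mol in enthalpy above the reactant at its lowest located minimum at ωB97M-V/def2-TZVP//B3LYP-D3(BJ)/def2-SVP in the gas phase. The harmonic treatment then yields a barrier of 11.7 kcal/mol in free energy (harmonic, 1 atm) above the reactant at its lowest located minimum at ωB97M-V/def2-TZVP//B3LYP-D3(BJ)/def2-SVP in the gas phase. Treating the low modes differently yields a barrier of 10.4 kcal/mol in free energy (low modes after Grimme, 1 atm) above the reactant at its lowest located minimum at ωB97M-V/def2-TZVP//B3LYP-D3(BJ)/def2-SVP in the gas phase. Passing to the other standard state brings a barrier of 11.7 kcal/mol in free energy (harmonic, 1 M) above the reactant at its lowest located minimum at ωB97M-V/def2-TZVP//B3LYP-D3(BJ)/def2-SVP in the gas phase and a barrier of 10.4 kcal/mol in free energy (low modes after Grimme, 1 M) above the reactant at its lowest located minimum at ωB97M-V/def2-TZVP//B3LYP-D3(BJ)/def2-SVP in the gas phase.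

So far every barrier has shared one zero. The minimum at the start of the path offers a second one. Counted from there, the step has a barrier of 6.7 kcal/mol in electronic energy above the minimum at the reactant end of the path at ωB97M-V/def2-TZVP//B3LYP-D3(BJ)/def2-SVP in the gas phase.

Where the step leads comes last. The path shows a reaction energy in electronic energy between the minima at the two ends of the path at ωB97M-V/def2-TZVP//B3LYP-D3(BJ)/def2-SVP in the gas phase that comes to -17.4 kcal/mol. The same path also shows a reaction energy in electronic energy between the minima at the two ends of the path at B3LYP-D3(BJ)/def2-SVP in the gas phase that comes to -18.0 kcal/mol. The two sides show a reaction energy in electronic energy between the separate, relaxed molecules of the two sides at ωB97M-V/def2-TZVP//B3LYP-D3(BJ)/def2-SVP in the gas phase that comes to -15.1 kcal/mol. The blind forecast of -24.0 kcal/mol for the reaction energy in electronic energy between the separate, relaxed molecules of the two sides at ωB97M-V/def2-TZVP//B3LYP-D3(BJ)/def2-SVP in the gas phase lies 8.9 kcal/mol under the calculated value.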